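What has to be made and broken in this step: `Clc1ccc([C:9]2=[CH:10][C@H:8]3[CH:7]=[CH:5][C@@H:11]2[CH2:1][CH2:6]3)cc1>>Clc1ccc(-[c:9]2[cH:10][cH:8][cH:7][cH:5][cH:11]2)cc1.[CH2:1]=[CH2:6]`?

As drawn, from left to right, this step is a retro-Diels-Alder loss of an alkene from a bicyclooctadiene to an arene. Two bonds have to break, C8-C6 and C11-C1. Nothing has to be made between atoms that start apart. Look at where those two bonds sit in the reactant, `Clc1ccc([C:9]2=[CH:10][C@H:8]3[CH:7]=[CH:5][C@@H:11]2[CH2:1][CH2:6]3)cc1`. The bridgeheads C8 and C11 are joined by three bridges, and C1-C6 is the saturated one: C1 and C6 are methylene carbons, each with two hydrogens, C6 bonded to C8 and C1 bonded to C11. With both links cut, C1-C6 rises to a double bond, and that pair of carbons leaves as ethene, `C=C`.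

The other two bridges and the bridgeheads make up a six-membered ring that runs C8, C10, C9, C11, C5, C7, and this is the ring that ends as the arene, `Clc1ccc(-[c:9]2[cH:10][cH:8][cH:7][cH:5][cH:11]2)cc1`. C10-C9 and C5-C7 are drawn double in the reactant and become ring bonds of the arene. C8-C10, C8-C7, C9-C11 and C11-C5 are drawn single in the reactant and gain double-bond character.

Now the substituents. Each bridgehead carries one hydrogen, and the two differ in their neighbours. C11 is bonded to C9, which bears the one substituent of the bicyclic frame, a phenyl ring with chlorine para to the link. C8 is bonded to C10, which carries a hydrogen, as do C7 and C5.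

Barriers are heights above the reactant at its lowest located minimum; the structures are the gas-phase ones throughout, and a solvent model is laid on them in single-point calculations; the level is B3LYP-D3(BJ)/def2-SVP throughout, and the kind of energy is electronic. From the gas phase to a conductor-like polarizable continuum model of acetonitrile this step's barrier goes from 29.4 kcal/mol to 29.0 kcal/mol; the shift with the change of medium is -0.4 kcal/mol. With 158 steps of this class counted, the median shift of the barrier is -0.7 kcal/mol; eight of ten lie between -1.2 kcal/mol and -0.1 kcal/mol; this step is one of the counted; it lies within that span. If a further step of this class is in question, the barrier in the conductor-like model of acetonitrile is estimated as the one in the gas phase less 0.7 kcal/mol; that estimate has a margin of 0.6 kcal/mol (so far does the span reach from its median); the margin speaks of the shift alone and leaves open whether the continuum model is right; at 0.6 kcal/mol the margin is over half of the median's 0.7 kcal/mol: the rule says which way the barrier shifts rather than how far. With this step's own numbers the rule reads 29.4 kcal/mol less 0.7 kcal/mol, or 28.7 kcal/mol; computed in the conductor-like model of acetonitrile, the barrier is 29.0 kcal/mol; the gap, 0.3 kcal/mol, lies inside the margin; without the 0.7 kcal/mol of the rule the gap is 0.4 kcal/mol.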